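A: The forecaster had the structures, the bonds that change, the level and the medium in front of it, and no number of the calculation.

B: What were the structures?

A: The step runs as `COC(=O)O[C:2]1=[CH:3][CH2:4]N(C(C)=O)[CH2:6]1>>COC(=O)O[c:2]1[cH:3][cH:4]n(C(C)=O)[cH:6]1.[H][H]`. The step drawn here, read from left to right, is a loss of dihydrogen from a five-membered ring (a 1,4-elimination across the ring).

B: Read the ring for me.

A: It has five atoms: C2, C3, C4, the nitrogen and C6. C2 bears the carbonate oxygen and is double-bonded to C3. The nitrogen bears the acetyl group, and C4 and C6 flank it. H4 is bonded to C4 and H6 to C6. The bond H4-H6 forms, while H4-C4 and C6-H6 break. In the drawn product C3-C2 drops to a single bond, and C4-C3 and C2-C6 gain double-bond character.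

B: Where did the forecaster put the cost?

A: The forecaster reasoned that two strong carbon-hydrogen bonds would have to stretch a good way before the gain from the new ring and the freed gas molecule was felt.

B: And the groups on the ring?

A: It thought the acetyl group and the carbonate oxygen would nearly cancel, and that neither would touch the breaking bonds. The forecaster inferred its barrier figure from those two points.

B: What about the saddle point?

A: The forecaster reasoned that the step would be roughly balanced in enthalpy, so the saddle point should be central. It also reasoned that the oxygen substituent on C2 should help positive character developing next door at C6 (probably a mistake, as that oxygen's lone pair would be conjugated with a positive charge at C4, not at C6), so on that premise C6-H6 should be slightly longer than H4-C4 at the saddle point.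

B: Then the calculation. What are its terms?

A: Unless the sentence names something else, read every energy as free energy (harmonic, 1 M) at ωB97M-V/def2-TZVP on geometries from B3LYP-D3(BJ)/def2-SVP in the gas phase and every barrier as measured from the reactant at its lowest located minimum.

B: How do the two sides of the reaction compare?

A: The calculation has a reaction energy of 7.2 kcal/mol at ωB97M-V/def2-TZVP//B3LYP-D3(BJ)/def2-SVP in the gas phase, in free energy (harmonic, 1 M), between the separate, relaxed molecules of the two sides.

B: How high is the climb?

A: The path crosses a barrier of 57.9 kcal/mol at ωB97M-V/def2-TZVP//B3LYP-D3(BJ)/def2-SVP in the gas phase, in free energy (harmonic, 1 M), above the reactant at its lowest located minimum. The blind forecast of 42.0 kcal/mol for the barrier in free energy (harmonic, 1 M) above the reactant at its lowest located minimum at ωB97M-V/def2-TZVP//B3LYP-D3(BJ)/def2-SVP in the gas phase came out 15.9 kcal/mol too low.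

B: Is that point a true saddle?

A: It has a single imaginary frequency of 1677i cm-1.

B: Take the bond on C4.

A: The optimised structures have H4-C4 at 1.11 Å at the reactant end of the path and H4-C4 at 1.52 Å at the transition state. The forecast of 1.43 Å for H4-C4 came out 0.09 Å too short, which counts as a hit.

B: And the bond on C6?

A: Here the path has C6-H6 at 1.11 Å at the reactant end of the path and C6-H6 at 1.51 Å at the transition state. The forecast of 1.48 Å for C6-H6 came out 0.03 Å too short, which counts as a hit. H4-C4 at the transition state, 1.52 Å, and C6-H6, 1.51 Å, are about the same.

B: What of the new bond between the hydrogens?

A: The computed path has H4-H6 at 1.08 Å at the transition state and then H4-H6 at 0.76 Å at the product end of the path.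

B: What do the bond orders add?

A: By bond order is meant the Wiberg bond order in the IAO basis, by charge the IAO charge, at B3LYP-D3(BJ)/def2-SVP. The saddle point carries H4-C4 with a bond order of 0.47 at the transition state, C6-H6 with a bond order of 0.47 and H4-H6 with a bond order of 0.42. In the ring it carries C3-C2 with a bond order of 1.56, C4-C3 with a bond order of 1.23 and C2-C6 with a bond order of 1.21.

B: And the two hydrogens themselves?

A: The calculation assigns a charge of 0.13 e on H4 at the reactant end of the path and a charge of 0.15 e on H6. The saddle point has a charge of -0.01 e on H4 at the transition state and a charge of 0.00 e on H6.

B: How does the motion run?

A: Along the path the bonds change in one stage. H4-H6 makes up 55% of the stretching of the three forming and breaking bonds in the imaginary mode.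

B: How far have the bonds come at the saddle point?

A: The three forming and breaking bonds have made 47% of their change in bond order on average at the transition state. The blind forecast that the transition state would be central holds: the saddle point is central.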